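`C[C:6](C)=[CH2:10].O=[N+]([O-])c1ccc([C:3](=[O:4])[O:1][OH:2])cc1>>C[C:6]1(C)[CH2:10][O:2]1.O=[N+]([O-])c1ccc([C:3]([OH:4])=[O:1])cc1`

`C[C:6](C#N)=[CH2:10].O=[N+]([O-])c1ccc([C:3](=[O:4])[O:1][OH:2])cc1>>C[C@@:6]1(C#N)[CH2:10][O:2]1.O=[N+]([O-])c1ccc([C:3]([OH:4])=[O:1])cc1`

Each of the two reactions drawn here, read from left to right, is an epoxidation of an alkene by a peracid (the Prilezhaev reaction).

The peracid is the same in both reactions: para-nitroperbenzoic acid, a benzene ring with a nitro group on one carbon and the peroxy acid group on the carbon para to it. In the peroxy acid group, C3 carries the carbonyl oxygen O4 and also O1, which is bonded to O2, and O2 carries H2. The bond changes are the same too, and O2 is the oxygen that goes to the alkene. C10-O2 and C6-O2 form, O2-O1 breaks, O2-H2 breaks and H2-O4 forms. Within the acid, C3-O4 drops to a single bond and O1-C3 rises to a double bond. In the alkene, C10-C6 drops to a single bond.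

C10 is a methylene end in both alkenes, and C6 carries one methyl group in both. The one change is the second group on C6. In the methyl member it is a methyl group, which makes the alkene isobutene; in the cyano member it is a cyano group, which makes the alkene methacrylonitrile. This group stands directly on C6, an atom of the reacting double bond that takes a new bond to O2. Its own atoms appear in none of the bond changes.

Each member gives an epoxide, a three-membered ring of two carbons and one oxygen. The methyl member's epoxide has two methyl groups on C6, and the cyano member's has a methyl and a cyano group there, with one configuration drawn at C6. The second product of both is para-nitrobenzoic acid, with O1 double-bonded to C3 and the former H2 on O4.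

A gap is called only where it is larger than 1.0 kcal/mol; the barriers are told in electronic energy, in the gas phase; both levels are asked on one set of geometries, optimised at B3LYP-D3(BJ)/def2-SVP; both members' barriers are counted from the separated molecules.

The methyl member's barrier stands at 22.3 kcal/mol and the cyano member's at 29.9 kcal/mol at M06-2X/def2-TZVP; the methyl member's is the lower by 7.6 kcal/mol.

At ωB97M-V/def2-TZVP one finds a barrier of 18.2 kcal/mol for the methyl member and of 26.4 kcal/mol for the cyano member, a gap of 8.2 kcal/mol with the methyl member as the lower.

Going from M06-2X/def2-TZVP to ωB97M-V/def2-TZVP, the barrier of the methyl member moves by -4.1 kcal/mol, that of the cyano member by -3.5 kcal/mol; taken as the cyano member's barrier less the methyl member's, the gap is +7.6 kcal/mol at M06-2X/def2-TZVP and +8.2 kcal/mol at ωB97M-V/def2-TZVP, a move of 0.6 kcal/mol.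

Taking the counted pairs of the class together, 570 pairs of 412 reactions, the same change of level moves a barrier by 4.1 kcal/mol in the median and a pair's gap by 0.2 kcal/mol, sizes without sign; eight of ten gaps move by 0.5 kcal/mol or less; the order that is called at M06-2X/def2-TZVP, in 443 pairs, stands at ωB97M-V/def2-TZVP in 422, is turned round in none and is too close to call in 21; this pair is among those counted.

If a further pair of this class is in question, the gap at M06-2X/def2-TZVP carries over to ωB97M-V/def2-TZVP as it is, within 0.5 kcal/mol in eight cases of ten; against a gap's 0.2 kcal/mol, a barrier's own median move is 4.1 kcal/mol: twice as much or more; what is counted is how the change of level carries through a pair, not the error of either level.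

This pair's gap moves by 0.6 kcal/mol, beyond the 0.5 kcal/mol that eight of ten keep; and the order stands: the lower barrier is the methyl member's at M06-2X/def2-TZVP and at ωB97M-V/def2-TZVP.

How often such an estimate holds was counted on some computed cases of the class; for further cases it may hold less often.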